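As drawn, both reactions join formic acid, `O[CH:5]=[O:1]`, to a disubstituted alkene, and the carbonyl carbon C5 carries a hydroxyl group in each. In the amino member the alkene is `N/[CH:7]=[CH:4]\N`, with an amino group on C7 and a second one on C4. In the methyl member it is `C/[CH:4]=[CH:7]\N`, where C7 keeps its amino group and C4 carries a methyl group. The varied group thus sits directly on an atom that gains a bond. C7-C5 forms and C4-O1 forms, and the product is a four-membered ring holding one oxygen atom, `N[C@@H]1[C@H](N)O[C@@H]1O` for the amino member.

From the structures the forecaster reasoned that C7 would attack C5 ahead of the ring closure. It reasoned that O1 would then close onto a C4 that should carry positive charge. An amino group on C4 was expected to push electron density toward C7, and it was expected to spread the charge at C4 onto nitrogen. A methyl group, the forecaster thought, could offer only weak help to such a carbon. The forecaster judged that sending C4 of the methyl member toward oxygen would run against the polarity of its alkene. The forecaster also thought that the diamino alkene would give up some conjugation, but it judged this cost to be outweighed. It therefore expected the amino member to have the lower barrier, by a limited margin.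

For all that follows, the level is ωB97M-V/def2-TZVP//B3LYP-D3(BJ)/def2-SVP in the gas phase and the energies are given in electronic energy, unless something else is named; a barrier is counted from the complex of the two partners. On the ranking of the two members, the blind forecast that the amino member would have the lower barrier holds: the barrier in electronic energy above the complex of the two partners at ωB97M-V/def2-TZVP//B3LYP-D3(BJ)/def2-SVP in the gas phase for the methyl member, 68.5 kcal/mol, is higher than that for the amino member, 45.9 kcal/mol. Regarding the size of the difference, the blind forecast of 4.0 kcal/mol for the gap by which the amino member would lie below the other, both barriers taken in electronic energy above the complex of the two partners at ωB97M-V/def2-TZVP//B3LYP-D3(BJ)/def2-SVP in the gas phase, came out 18.6 kcal/mol too small. Computed directly, the barrier in electronic energy above the complex of the two partners at ωB97M-V/def2-TZVP//B3LYP-D3(BJ)/def2-SVP in the gas phase of the amino member lies 22.6 kcal/mol below that of the methyl member.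

The varied group stands on C4. The bond to ask about next is C4-O1, and in the optimised structures C4-O1 at the transition state of the methyl member, 2.07 Å, is shorter than that bond at the transition state of the amino member, 2.30 Å. For the other new bond, C7-C5 at the transition state of the methyl member, 1.88 Å, is longer than that bond at the transition state of the amino member, 1.72 Å. How far the bonds have changed needs a definition: the bond orders are of Wiberg's kind, in the IAO basis, at B3LYP-D3(BJ)/def2-SVP. Within the amino member, at the transition state of the amino member, C4-O1 is less advanced than C7-C5. Averaged over both new bonds, the mean share of their change in bond order that the two forming bonds have made at the transition state of the methyl member, 42%, and that at the transition state of the amino member, 44%, are about the same, and the transition state is central in both members. As to how evenly the bonds change, the synchronicity at the transition state of the methyl member, 0.72, is larger than that at the transition state of the amino member, 0.33. At the end of the step, the reaction energy in electronic energy between the minima at the two ends of the path at ωB97M-V/def2-TZVP//B3LYP-D3(BJ)/def2-SVP in the gas phase for the amino member, 13.7 kcal/mol, is lower than that for the methyl member, 16.1 kcal/mol.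

And the C4-O1 distance at the transition state, set against the barrier?

In this pair the lower barrier in electronic energy above the complex of the two partners at ωB97M-V/def2-TZVP//B3LYP-D3(BJ)/def2-SVP in the gas phase goes with the longer C4-O1 distance at the transition state.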